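Begin at the reactant end of the path, before any bond has started to change. The step as drawn is `CC(=O)Oc1ccc[c:2]([N:1]=[N+:7]=[N-:6])[n:4]1>>CC(=O)Oc1ccc[c:2]2[n:1][n:7][n:6][n:4]12`.

The step drawn here, read from left to right, is an azide-tetrazole ring closure.

What is the molecule at this end? It is `CC(=O)Oc1ccc[c:2]([N:1]=[N+:7]=[N-:6])[n:4]1`, the one species on the left of the arrow. Its ring is a pyridine ring of six atoms, five carbons and one nitrogen. The ring nitrogen is N4, and C2 is a ring carbon bonded to it.

What does C2 carry? It carries an azide group, bonded through N1. The group is a chain of three nitrogens, N1, N7 and N6, drawn with a double bond between each neighbouring pair. N7 bears the formal positive charge, N6 bears the formal negative charge, and N1 bears none.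

What stands on or beside the other reacting atoms? N4 carries no substituent. Its second ring neighbour, a carbon with no label, carries an acetoxy group, attached through the ester oxygen. That group therefore stands next to N4 and on the far side of N4 from the azide group. The three ring carbons that lie between C2 and the acetoxy-bearing carbon each carry a hydrogen.

Which atoms meet? The end of the azide chain, N6, meets the ring nitrogen, N4. N4-N6 forms, and it is the one new bond of the step. No bond breaks as drawn, and the single molecule stays a single molecule.

What stands at the other end of the path? The product is `CC(=O)Oc1ccc[c:2]2[n:1][n:7][n:6][n:4]12`. It has a five-membered ring fused to the six-membered ring. The atoms of the new ring are C2, N1, N7, N6 and N4, and the two rings share C2 and N4. N4 is now bonded to three atoms: C2, N6 and the carbon with the acetoxy group. The product is drawn with no formal charges.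

Which other bonds change? Two bonds of the new ring do, by the computed bond orders between the two ends of the path: the order of C2-N1 goes up and the order of N7-N6 goes down.

Energies are electronic, at B3LYP-D3(BJ)/def2-SVP in the gas phase, counted from the minimum at the reactant end of the path; how far a bond has come means the share made of its change in Wiberg bond order between the path's two ends. This step's barrier is 22.7 kcal/mol and its reaction energy +6.6 kcal/mol. The saddle point in numbers: N4-N6 1.93 Å (bond order 0.48).

There the forming bond has come 40% of its way; in its class, 382 steps computed alike, the median is 36% and eight of ten lie between 23% and 39%: this step lies at the upper edge of that span, within a point of its end. These steps split at their median reaction energy, +0.9 kcal/mol: the half with the lower reaction energies has its saddle points at a median of 25%, the other half at 38%: in this class the bonds have come less far at the saddle points of the steps with the lower reaction energies; this step is of the half with the higher reaction energies. Beside two other classes computed alike, from the most downhill on, each with its median reaction energy and the median of how far the bonds have come at its saddle points: a 1,3-dipolar cycloaddition of an azomethine ylide to an alkene, 258 steps: -43.0 kcal/mol, 27%; a hetero-Diels-Alder reaction of a heterodiene with an alkene, 165 steps: -29.0 kcal/mol, 35%; this step's class, 382 steps: +0.9 kcal/mol, 36%. Eight of ten or more of the steps of this step's class keep within 13 points of its median; allow for as much on a next step of the class; less far the lower that next step's reaction energy. At the more reliable ωB97M-V/def2-TZVP the median reaction energy for this step's class would be about -5 kcal/mol in place of +0.9 kcal/mol, so over half of the steps counted for it are downhill, not uphill.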